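`C[C:8]1=[CH:2][C:3](=O)[C@H:9]1F`

Only one thing differs between these two: the group on C9 is a fluorine in the fluoro member, `CC1=CC(=O)[C@H]1F`, and a 2-furyl group in the 2-furyl member, `CC1=CC(=O)[C@H]1c1ccco1`. Both molecules are four-membered rings carrying a ketone and a methyl group, identical apart from that one group.

The step opens the ring; for the fluoro member it is `C[C:8]1=[CH:2][C:3](=O)[C@H:9]1F>>C/[C:8]([CH:2]=[C:3]=O)=[CH:9]\F`. C3-C9 breaks. C3-C2 rises to a double bond, C8-C9 rises to a double bond, and C2-C8 drops to a single bond. The varied group sits directly on C9, an end of the breaking bond and also an end of one of the new double bonds.

Open questions for these notes. What does the swap do to the barrier? How far has C3-C9 come at each transition state, with the group sitting right on it? Where on the path does each saddle point stand? And where does each step end?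

The convention for every energy here: barriers are counted from the minimum at the reactant end of the path; unless something else is named they are given in electronic energy, in the gas phase, at ωB97M-V/def2-TZVP//B3LYP-D3(BJ)/def2-SVP. Now the swap itself: going from the 2-furyl member to the fluoro member raises the barrier in electronic energy above the minimum at the reactant end of the path at ωB97M-V/def2-TZVP//B3LYP-D3(BJ)/def2-SVP in the gas phase by 2.1 kcal/mol, from 24.1 kcal/mol to 26.2 kcal/mol.

On to each transition state, bond by bond. The bond to ask about is C3-C9, the one carrying the varied group at its C9 end. The bond orders are of Wiberg's kind, in the IAO basis, at B3LYP-D3(BJ)/def2-SVP. Setting the two members side by side, the share of its change in bond order that C3-C9 has made at the transition state of the 2-furyl member, 57%, and that at the transition state of the fluoro member, 57%, are about the same. As for the place of the saddle point along the path, the transition state is central in both members.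

Then the open-chain products, with the ring gone in both: the reaction energy in electronic energy between the minima at the two ends of the path at ωB97M-V/def2-TZVP//B3LYP-D3(BJ)/def2-SVP in the gas phase for the 2-furyl member, 0.2 kcal/mol, and that for the fluoro member, 1.1 kcal/mol, are about the same.

One more look, this time with the method behind the geometries. The fluoro member has a 22.6 kcal/mol barrier in electronic energy above the minimum at the reactant end of the path at B3LYP-D3(BJ)/def2-SVP in the gas phase for the fluoro member. The 2-furyl member has a 19.1 kcal/mol barrier in electronic energy above the minimum at the reactant end of the path at B3LYP-D3(BJ)/def2-SVP in the gas phase for the 2-furyl member.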